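Every path here starts from the same two molecules: the diene `FC(F)(F)/[CH:6]=[CH:8]/[CH:1]=[CH2:5]`, with its trifluoromethyl group on C6 and a methylene end at C5, and the aldehyde `FC(F)[CH:2]=[O:3]`, with its difluoromethyl group on C2. Each path joins them into a six-membered ring that holds O3. In every product C2-O3 drops to a single bond, C6-C8 and C1-C5 drop to single bonds, and C8-C1 rises to a double bond. At each transition state the reacting atoms form a ring of six atoms: C5, C1, C8 and C6 of the diene, with C2 and O3 of the aldehyde.

Where, then, is the fork? It lies in which end of the diene meets which atom of the aldehyde. On the ortho paths, as in `FC(F)(F)/[CH:6]=[CH:8]/[CH:1]=[CH2:5].FC(F)[CH:2]=[O:3]>>FC(F)[C@@H:2]1[C@@H:6](C(F)(F)F)[CH:8]=[CH:1][CH2:5][O:3]1`, C6-C2 and C5-O3 form. On the meta paths, as in `FC(F)(F)/[CH:6]=[CH:8]/[CH:1]=[CH2:5].FC(F)[CH:2]=[O:3]>>FC(F)[C@@H:2]1[CH2:5][CH:1]=[CH:8][C@@H:6](C(F)(F)F)[O:3]1`, C5-C2 and C6-O3 form. Each pairing goes by two names, exo and endo, with the difluoromethyl group as the reference. Four rivals stand at the fork: exo ortho, endo ortho, exo meta and endo meta. How far have the new bonds come at each transition state, how high is each barrier, and can a single path be named from those barriers?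

Start with the exo ortho pairing of atoms. Bond orders are Wiberg bond orders in the IAO basis, at B3LYP-D3(BJ)/def2-SVP. The computed geometry has 2.16 Å for C6-C2 and 2.00 Å for C5-O3 at the transition state of the exo ortho path. C6-C2 has made 42% of its change in bond order, and C5-O3 has made 38% of its change in bond order. What height goes with this structure? Energies are given in electronic energy at ωB97M-V/def2-TZVP//B3LYP-D3(BJ)/def2-SVP in the gas phase and a barrier is counted from the separated molecules, unless something else is named. The calculation gives a barrier on the exo ortho path of 23.0 kcal/mol in electronic energy above the separated molecules at ωB97M-V/def2-TZVP//B3LYP-D3(BJ)/def2-SVP in the gas phase.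

Next comes the endo ortho path, where C6-C2 and C5-O3 again form. The two new bonds stand at 2.07 Å for C6-C2 and 2.04 Å for C5-O3 at the transition state of the endo ortho path. C6-C2 has made 45% of its change in bond order, and C5-O3 has made 35% of its change in bond order. This structure comes with a barrier on the endo ortho path of 21.6 kcal/mol in electronic energy above the separated molecules at ωB97M-V/def2-TZVP//B3LYP-D3(BJ)/def2-SVP in the gas phase.

The meta pairing puts C5 on C2 and C6 on O3. For the exo form, the optimised structure has 2.07 Å for C5-C2 and 2.05 Å for C6-O3 at the transition state of the exo meta path. C5-C2 has made 45% of its change in bond order, and C6-O3 has made 34% of its change in bond order. Its energy comes out as a barrier on the exo meta path of 22.2 kcal/mol in electronic energy above the separated molecules at ωB97M-V/def2-TZVP//B3LYP-D3(BJ)/def2-SVP in the gas phase.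

The endo form of the same pairing remains. Here the new bonds stand at 2.00 Å for C5-C2 and 2.10 Å for C6-O3 at the transition state of the endo meta path. C5-C2 has made 47% of its change in bond order, and C6-O3 has made 31% of its change in bond order. In the calculation this path has a barrier on the endo meta path of 21.3 kcal/mol in electronic energy above the separated molecules at ωB97M-V/def2-TZVP//B3LYP-D3(BJ)/def2-SVP in the gas phase.

How do the four barriers stand against one another? Within the ortho pairing, the barrier in electronic energy above the separated molecules at ωB97M-V/def2-TZVP//B3LYP-D3(BJ)/def2-SVP in the gas phase on the exo ortho path, 23.0 kcal/mol, is higher than that on the endo ortho path, 21.6 kcal/mol. Within the meta pairing, the barrier in electronic energy above the separated molecules at ωB97M-V/def2-TZVP//B3LYP-D3(BJ)/def2-SVP in the gas phase of the endo meta path and that of the exo meta path lie 0.9 kcal/mol apart, which counts as about the same. Across the two endo forms, the barrier in electronic energy above the separated molecules at ωB97M-V/def2-TZVP//B3LYP-D3(BJ)/def2-SVP in the gas phase of the endo meta path and that of the endo ortho path lie 0.3 kcal/mol apart, which counts as about the same. Can a single path be named, then? The endo meta path and the endo ortho path lie too close to name a winner.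

Where does each transition state stand along its path? The transition state of the exo ortho path is early, and the transition state of the endo ortho path is central. The transition state of the exo meta path is early, and the transition state of the endo meta path is early.

Which of the two new bonds has come further on the endo meta path? At the transition state of the endo meta path, C6-O3 is less advanced than C5-C2.

One question remains: what do the four products come to, measured from the two starting molecules? In rising order of the reaction energy in electronic energy between the separate, relaxed molecules of the two sides at ωB97M-V/def2-TZVP//B3LYP-D3(BJ)/def2-SVP in the gas phase: the exo meta path, -34.2 kcal/mol, and the endo meta path, -33.5 kcal/mol, about the same; the exo ortho path, -32.2 kcal/mol, and the endo ortho path, -31.9 kcal/mol, about the same.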